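`CC(C)CC[C:4][O:7]C.C[SiH3:3]`

Three bonds have to be dealt with here, C4-Si3, C4-H3 and Si3-H3, and the labelled drawing carries all of them: `CC(C)CC[C:4][O:7]C.C[SiH3:3]>>CC(C)CC[C@H:4]([O:7]C)[SiH2:3]C`. As drawn, from left to right, this step is an insertion of a singlet carbene into the Si-H bond of a hydrosilane.

The left side holds two separate molecules. The carbene is `C[O:7][C:4]CCC(C)C`, with C4 as its reacting carbon. C4 has two bonds as drawn, one to the methoxy oxygen O7 and one to a branched five-carbon alkyl chain, and it carries no hydrogen. The hydrosilane is methylsilane, `C[SiH3:3]`, whose silicon Si3 bears a methyl group and three hydrogens, with H3 as the reacting one. The right side holds a single molecule, `C[O:7][C@@H:4](CCC(C)C)[SiH2:3]C`, in which the two partners are joined. The new bond C4-Si3 forms between the carbene carbon and the silicon. The bond C4-H3 also forms, and it gives the carbene carbon its hydrogen. Si3-H3 breaks, and C4 stands on Si3 in the place that H3 held. On the product side C4 has four bonds to four different groups, which makes it a stereocentre, and the drawing gives it one configuration. No atom carries a formal charge on either side of the drawing.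

Throughout this class two molecules become one; a reaction energy here is the product side's energy less the reactant side's, taken between the separate, relaxed molecules of the two sides; geometries, harmonic frequencies and energies are all computed at B3LYP-D3(BJ)/def2-SVP in the gas phase; 298.15 K, every species an ideal gas at 1 atm. A correction of +16.0 kcal/mol leads from this step's reaction energy of -66.5 kcal/mol in electronic energy to -50.5 kcal/mol in free energy. By itself the entropy term is +11.6 kcal/mol: of two molecules' translation and rotation only one molecule's is left in the product; the rest of the correction, +4.4 kcal/mol, is zero-point energy and thermal enthalpy. Class aside, over 22,021 computed steps in which two molecules become one, none larger than 28 non-hydrogen atoms, +18.1 kcal/mol is the median correction, and from +16.1 kcal/mol to +19.7 kcal/mol lie four in five; where no class is known, add 18.1 kcal/mol to the electronic reaction energy and keep a margin of 2.0 kcal/mol. That margin comes from the classes counted, most of them cycloadditions, and does not hold for every class: many steps that join two molecules add only about 15 kcal/mol. Counting this class alone, 39 steps give a median correction of +16.8 kcal/mol, four in five between +15.1 kcal/mol and +18.3 kcal/mol; this step's own correction lies inside that range. The reaction energy in free energy of a further step of this class is estimated by its electronic reaction energy plus 16.8 kcal/mol, the margin being 1.7 kcal/mol (how far that range reaches from its median); such a margin covers the correction alone and says nothing of how accurate either reaction energy is. On this step the coarser rule gives -48.4 kcal/mol against -50.5 kcal/mol computed: 2.1 kcal/mol apart, outside the coarser rule's margin of 2.0 kcal/mol. The class's rule, worked likewise: -66.5 kcal/mol plus 16.8 kcal/mol gives -49.7 kcal/mol, 0.8 kcal/mol from the computed -50.5 kcal/mol, inside the class's margin of 1.7 kcal/mol; on this step the class's rule is the closer of the two.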